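A: Start from the drawing: `COC(OC)/[CH:5]=[CH:3]/[CH2:1][N+:9](C)(C)[O-:4]>>COC(OC)[C@@H:5]([CH:3]=[CH2:1])[O:4][N:9](C)C`. The forecaster reasoned at once, mistakenly, that a weak, charge-separated nitrogen-oxygen bond would give way to a strong, neutral carbon-oxygen bond; in fact the nitrogen-oxygen bond stays and only loses its formal charges, and it is a carbon-nitrogen bond that breaks. As drawn, from left to right, this step is a [2,3]-Meisenheimer rearrangement of an allylic amine oxide.

B: Walk me through the drawing. What is attached to what?

A: C1 is a methylene carbon bonded to N9 and to C3. N9 carries two methyl groups and the oxygen O4, with a formal positive charge on nitrogen and a formal negative charge on oxygen. C3 and C5 share the double bond, and C5 also bears the acetal carbon with its two methoxy groups.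

B: And on the product side?

A: C5-O4 forms and C1-N9 breaks. C3-C1 rises to a double bond and C5-C3 drops to a single bond. Both formal charges are gone, and C5 is a new stereocentre.

B: What did the forecaster make of the acetal carbon on C5?

A: The forecaster thought the acetal carbon would be mildly electron-withdrawing through its two oxygen atoms. It reasoned that this should slightly disfavour positive character at C5 as O4 came in. The barrier should then sit a little above that of a plain allyl amine oxide.

B: And the look of the saddle point?

A: The forecaster reasoned that the step would be strongly downhill. It concluded that the transition state should be early, closer to the reactant than to the product. It expected C1-N9 to be stretched but short of broken. It also expected C5-O4 to remain long.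

B: Now the calculation. How high is the climb?

A: The level is ωB97X-D/def2-TZVP//B3LYP-D3(BJ)/def2-SVP in the gas phase, the energies are given in electronic energy and a barrier is counted from the reactant at its lowest located minimum, unless something else is named. The step has a barrier of 17.6 kcal/mol at ωB97X-D/def2-TZVP//B3LYP-D3(BJ)/def2-SVP in the gas phase, in electronic energy, above the reactant at its lowest located minimum. The blind forecast of 21.0 kcal/mol for the barrier in electronic energy above the reactant at its lowest located minimum at ωB97X-D/def2-TZVP//B3LYP-D3(BJ)/def2-SVP in the gas phase proved 3.4 kcal/mol too high.

B: And the step from end to end?

A: It comes to a -14.0 kcal/mol reaction energy at ωB97X-D/def2-TZVP//B3LYP-D3(BJ)/def2-SVP in the gas phase, in electronic energy, between the reactant and the product, each at its lowest located minimum.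

B: Take the breaking bond next.

A: The path has a C1-N9 distance of 1.55 Å at the reactant end of the path and then a C1-N9 distance of 2.16 Å at the transition state. The forecast of 2.08 Å for C1-N9 proved 0.08 Å too short, which counts as a hit.

B: The forming bond?

A: Counted from the product side, the optimised path has a C5-O4 distance of 1.43 Å at the product end of the path and then a C5-O4 distance of 2.17 Å at the transition state. The forecast of 2.05 Å for C5-O4 proved 0.12 Å too short, which counts as a hit.

B: What does the bonding look like at that point?

A: The bond orders are of Wiberg's kind, in the IAO basis and the charges are IAO charges, at B3LYP-D3(BJ)/def2-SVP. The optimised structure shows a C5-O4 bond order of 0.30 at the transition state and a C1-N9 bond order of 0.35. Along the allyl chain it shows a C3-C1 bond order of 1.43 and a C5-C3 bond order of 1.50.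

B: Where does the charge sit on the way there?

A: On the oxygen, set -0.71 e on O4 at the reactant end of the path beside -0.48 e on O4 at the transition state. On the nitrogen, set 0.29 e on N9 at the reactant end of the path beside 0.16 e on N9 at the transition state. The two carbon ends read -0.12 e on C5 at the reactant end of the path beside -0.06 e on C5 at the transition state, and -0.16 e on C1 at the reactant end of the path beside -0.25 e on C1 at the transition state.

B: How far has each bond come by the saddle point?

A: C5-O4 stands at 30% of its change in bond order, and C1-N9 stands at 60% of its change in bond order. C1-N9 is further along than C5-O4 at the transition state. The two forming and breaking bonds have made 45% of their change in bond order on average at the transition state, with a synchronicity of 0.67 at the transition state. The blind forecast that the transition state would be early does not hold: the saddle point is central.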